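`C[S@@+:1]([CH2:3][CH:7]=[CH2:8])[CH-:5]C=O`

A: C8-C5 has to form and C3-S1 has to break in `C[S@@+:1]([CH2:3][CH:7]=[CH2:8])[CH-:5]C=O>>C[S:1][C@@H:5](C=O)[CH2:8][CH:7]=[CH2:3]`.

B: What else has to change in the drawing?

A: C7-C3 rises to a double bond and C8-C7 drops to a single bond. C7 is the middle atom of the allyl unit on both sides, so the double bond moves from its C8 side to its C3 side. On the left, S1 carries the formal positive charge and three carbon groups: a methyl group, the allyl chain through C3, and C5. C5 carries the formal negative charge, one hydrogen and an aldehyde group. On the right, S1 is neutral and holds the methyl group and C5. C5 now holds S1, the aldehyde group, one hydrogen and C8, and read from C5 the new chain runs C8, C7, C3, with C3 as the methylene end of the double bond. The drawing marks S1 as a stereocentre on the left and C5 as one on the right.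

B: What do we call the step?

A: The step drawn here, read from left to right, is a [2,3]-sigmatropic rearrangement of an allylic sulfonium or ammonium ylide.

B: S1 and C5 stand bonded on both sides of the drawing, so C8-C5 and C3-S1 are the two bonds to watch along the path. How are we to read its energies and bond orders?

A: Unless the sentence names something else, read every energy as electronic energy at B3LYP-D3(BJ)/def2-SVP in the gas phase and every barrier as measured from the minimum at the reactant end of the path. Bond orders are Wiberg bond orders in the IAO basis and charges are IAO charges.

B: Take C8 and C5, then C3 and S1, at a point on the climb. What lengths and bond orders stand there?

A: 24% into the stretch of the path in which the bonds change, the electronic energy at B3LYP-D3(BJ)/def2-SVP in the gas phase stands at 2.8 kcal/mol above the minimum at the reactant end of the path; C8-C5 is 2.87 Å long (bond order 0.10), C3-S1 is 2.11 Å long (0.58).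

B: Where does the transition state lie?

A: The transition state lies at 40% of the stretch of the path in which the bonds change.

B: How high is it?

A: The calculation gives a 3.9 kcal/mol barrier above the minimum at the reactant end of the path, in electronic energy at B3LYP-D3(BJ)/def2-SVP in the gas phase. Beside it stands an 11.9 kcal/mol barrier above the minimum at the reactant end of the path, in electronic energy at ωB97M-V/def2-TZVP//B3LYP-D3(BJ)/def2-SVP in the gas phase.

B: Which of the two bonds has come further at that saddle point?

A: At the transition state, C3-S1 is further along than C8-C5.

B: Is that transition state early or late?

A: At the transition state the two forming and breaking bonds stand, on average, at 31% of their change in bond order; under 40% counts as early and over 60% as late, so it is early; the per cent of the stretch measures something else, the place on the way.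

B: Do C8-C5 and C3-S1 change together or one after the other?

A: Along the path C8-C5 lags behind C3-S1. C3-S1 has made half of its change by 44% of the stretch of the path in which the bonds change, and C8-C5 has made half of its change by 66% of that stretch. The path runs in one stage.

B: Now C8-C5 and C3-S1 past the transition state: what lengths and bond orders does the calculation find on the way down?

A: 74% into the stretch of the path in which the bonds change, the electronic energy at B3LYP-D3(BJ)/def2-SVP in the gas phase stands at 6.3 kcal/mol below the minimum at the reactant end of the path; C8-C5 is 2.06 Å long (bond order 0.63), C3-S1 is 2.65 Å long (0.14). The point at 74% of that stretch is not the path's end: its energy stands 29.6 kcal/mol above the minimum at the product end of the path. For the whole step the calculation finds a reaction energy of -35.9 kcal/mol between the minima at the two ends of the path, in electronic energy at B3LYP-D3(BJ)/def2-SVP in the gas phase.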